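In `N#CC[C:1]#[N+:8][S-:6].CC[C:7](C1CC1)=[O:5]>>CC[C@@:7]1(C2CC2)[S:6][N:8]=[C:1](CC#N)[O:5]1`, a cyanomethyl group sits on C1, the carbon end of the nitrile sulfide, and an ethyl group and a cyclopropyl group sit on C7, the carbonyl carbon of the ketone. The step drawn here, read from left to right, is a 1,3-dipolar cycloaddition of a nitrile sulfide to a carbonyl group. The nitrile sulfide `N#CC[C:1]#[N+:8][S-:6]` offers a chain of three reacting atoms, C1, N8 and S6, with a triple bond between C1 and N8. As drawn, N8 carries a formal positive charge and S6 a formal negative charge, and the molecule as a whole is neutral. The substituent on C1 runs through a methylene group to a cyano group, and that cyano group stands unchanged on both sides of the reaction. The ketone `CC[C:7](=[O:5])C1CC1` offers two reacting atoms, C7 and O5, joined by a double bond. The two groups on C7 differ: the ethyl group is an open chain of two carbons, and the cyclopropyl group is a three-membered ring attached through one of its carbons. That three-membered ring stays intact in the reaction as drawn. C1 and C7 carry no hydrogen atom. Two bonds form: C1-O5 joins the carbon end of the nitrile sulfide to the carbonyl oxygen, and S6-C7 joins its sulfur end to the carbonyl carbon. In the same step, C1-N8 drops to a double bond and O5-C7 drops to a single bond. The product `CC[C@:7]1(C2CC2)[O:5][C:1](CC#N)=[N:8][S:6]1` holds a new five-membered ring of C7, S6, N8, C1 and O5, with the formal charges absent; C1 now bears the cyanomethyl group, and C7 is a stereocentre bearing the ethyl group, the cyclopropyl group, O5 and S6. In this class two molecules meet at the saddle point; level, geometries and harmonic frequencies: B3LYP-D3(BJ)/def2-SVP, gas phase; both barriers count from the separated molecules. Vibrations keep half a quantum each even at absolute zero: the zero-point energy; its change on the way to the saddle point goes into the barrier. 2.0 kcal/mol in electronic energy, 3.1 kcal/mol with zero-point energy: a correction of +1.1 kcal/mol. Over 42 counted reactions of the class: a median of +1.2 kcal/mol, +0.9 kcal/mol to +1.8 kcal/mol for four in five. A margin of 0.6 kcal/mol around the electronic barrier plus 1.2 kcal/mol took in at least four in five of these reactions: keep it for a further reaction. This reaction's own sum, 3.2 kcal/mol, misses the computed 3.1 kcal/mol by 0.1 kcal/mol: inside the margin.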